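`CC(C)CC(C)(C)[S@H+:8][SiH2-:7]>>CC(C)CC(C)(C)[S:8][SiH3:7]`

`CC(C)(c1ccc(Br)cc1)[S@H+:8][SiH2-:7]>>CC(C)(c1ccc(Br)cc1)[S:8][SiH3:7]`

The two reactions drawn here belong to one class: read from left to right, each is a shift of a hydrogen from sulfur to silicon in the Lewis adduct of a silylene with a single thiol molecule, the second half of the insertion into the S-H bond, computed in the gas phase.

Same in both: the reacting core. Sulfur S8 carries a formal plus charge and one hydrogen, H8, and it is bonded to silicon Si7, which carries a formal minus charge and two hydrogens of its own. The third bond on S8 goes to a carbon holding two methyl groups. Both reactions do the same thing in one step: Si7-H8 forms and S8-H8 breaks. Si7-S8 is drawn as a single bond on both sides.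

The one group that changes sits on that carbon, the neighbour of S8, and touches neither S8 nor Si7. In the isobutyl member it is an isobutyl chain, attached through its methylene carbon and ending in a branch point with two methyl groups. In the 4-bromophenyl member it is a benzene ring attached directly to that carbon, with bromine on the ring position opposite the attachment point. The products have no formal charges left: S8 has two bonds, one to the carbon and one to Si7, and Si7 has three hydrogens, the former H8 among them.

Either member's barrier starts from the reactant at its lowest located minimum; all barriers here are electronic energies from one level, B3LYP-D3(BJ)/def2-SVP; a gap is called only where it is larger than 1.0 kcal/mol; the geometries come from the gas phase for both media. In the gas phase, the isobutyl member has a barrier of 18.6 kcal/mol and the 4-bromophenyl member one of 17.7 kcal/mol, a gap of 0.9 kcal/mol: too close to call. In a conductor-like polarizable continuum model of acetonitrile the calculation gives 22.7 kcal/mol for the isobutyl member and 21.2 kcal/mol for the 4-bromophenyl member: the two lie 1.5 kcal/mol apart, and the 4-bromophenyl member has the lower barrier. The isobutyl member's barrier moves by +4.1 kcal/mol from the gas phase to the conductor-like model of acetonitrile, the 4-bromophenyl member's by +3.5 kcal/mol; the gap between the two, counted as the 4-bromophenyl member's barrier less the isobutyl member's, changes from -0.9 kcal/mol to -1.5 kcal/mol, by 0.6 kcal/mol. For the 123 pairs counted in this class, which 117 reactions make up, a barrier's move has a median size of 4.0 kcal/mol, a gap's move one of 0.5 kcal/mol, and eight of ten gaps move by no more than 0.9 kcal/mol; taken over the 50 pairs whose gap is called in the gas phase: the same order in the conductor-like model of acetonitrile in 31, the other order in none, too close to call in 19; this pair is among those counted. Turning to a further pair of the class, the gap in the gas phase carries over to the conductor-like model of acetonitrile as it is, within 0.9 kcal/mol in eight cases of ten; the barriers themselves move at least twice as far: 4.0 kcal/mol in the median against 0.5 kcal/mol; none of these numbers says how accurate the continuum model is. The gap of this pair moves by 0.6 kcal/mol, which lies within the 0.9 kcal/mol that covers eight cases of ten; and an order that cannot be called in the gas phase is called in the conductor-like model of acetonitrile: the lower barrier is the 4-bromophenyl member's.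

How often such an estimate holds was counted on some computed cases of the class; for further cases it may hold less often.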